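The hydrogen member: `O=c1o[cH:2][c:4](C(F)(F)F)[cH:9][cH:6]1.[CH:3]#[CH:8]>>O=C1O[C@@H:2]2[C:4](C(F)(F)F)=[CH:9][C@H:6]1[CH:3]=[CH:8]2`. The 4-nitrophenyl member: `O=c1o[cH:2][c:4](C(F)(F)F)[cH:9][cH:6]1.O=[N+]([O-])c1ccc([C:3]#[CH:8])cc1>>O=C1O[C@H:2]2[C:4](C(F)(F)F)=[CH:9][C@@H:6]1[C:3](c1ccc([N+](=O)[O-])cc1)=[CH:8]2`. The two reactions shown share their class: either one, taken from left to right as drawn, is a Diels-Alder reaction of a 2-pyrone with an alkyne.

Both reactions start from the same pyrone, `O=c1o[cH:2][c:4](C(F)(F)F)[cH:9][cH:6]1`, whose ring runs from the ring oxygen through C2, C4, C9 and C6 to the carbonyl carbon, with the trifluoromethyl group on C4. Beside it on the left-hand side stands an alkyne with C3 and C8 as its triple-bonded carbons: `C#C` in the hydrogen member and `C#Cc1ccc([N+](=O)[O-])cc1` in the 4-nitrophenyl member. The right-hand side is a single bridged molecule: `O=C1O[C@H]2C=C[C@@H]1C=C2C(F)(F)F` in the hydrogen member and `O=C1O[C@@H]2C=C(c3ccc([N+](=O)[O-])cc3)[C@H]1C=C2C(F)(F)F` in the 4-nitrophenyl member.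

The changes in the drawing are the same for both. The right-hand side has two new bonds, C6-C3 and C2-C8, and no bond is broken. In the pyrone ring, C4-C2 drops to a single bond, C6-C9 drops to a single bond, and C9-C4 rises to a double bond. C3-C8, a triple bond on the left-hand side, is a double bond on the right-hand side. The ring oxygen and the carbonyl carbon now form a bridge between C2 and C6.

The one group that changes is the group on C3: a hydrogen atom in the hydrogen member, a 4-nitrophenyl ring in the 4-nitrophenyl member. It stands directly on an atom whose bonds change. On the left-hand side, that atom is the alkyne carbon C3, triple-bonded to C8. On the right-hand side, C3 is bonded to C6 through the new bond and double-bonded to C8.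

The level B3LYP-D3(BJ)/def2-SVP and electronic energy are common to the four reaction energies; the same structures, those optimised in the gas phase, are used in both media; two reaction energies within 1.0 kcal/mol of each other are too close to call; otherwise the more negative one is named as the lower; one definition serves both members: right-hand side less left-hand side, taken between the separate, relaxed molecules of the two sides. For the reaction energy in the gas phase the calculation returns -39.7 kcal/mol for the hydrogen member and -38.1 kcal/mol for the 4-nitrophenyl member; the difference comes to 1.6 kcal/mol, and the lower value belongs to the hydrogen member. In a conductor-like polarizable continuum model of toluene the reaction energy of the hydrogen member is -38.6 kcal/mol and that of the 4-nitrophenyl member -37.8 kcal/mol; with a difference of 0.8 kcal/mol no lower member is named. On paper, the 4-nitrophenyl member's reaction forwards and the hydrogen member's backwards add up to an exchange, whose energy is the 4-nitrophenyl member's reaction energy less the hydrogen member's. The shifts from the gas phase to the conductor-like model of toluene are +1.1 kcal/mol (the hydrogen member) and +0.3 kcal/mol (the 4-nitrophenyl member); the difference between the two changes by 0.8 kcal/mol, from +1.6 kcal/mol to +0.8 kcal/mol. The count for this class covers 533 pairs built from 315 reactions: the median sizes are 1.1 kcal/mol for the shift of a reaction energy and 0.3 kcal/mol for the change of a difference; in eight pairs out of ten the change stays at 0.5 kcal/mol or less; a lower member can be named in the gas phase in 414 pairs: in the conductor-like model of toluene the same member is lower in 395, the other in none, and the call is too close in 19; this pair was itself counted. On a further pair from this class, the difference in the gas phase serves as the estimate in the conductor-like model of toluene, to within 0.5 kcal/mol eight times out of ten; the lower member stays the lower in 395 of 414 pairs that can be ranked; for a single reaction energy the median shift is 1.1 kcal/mol, two times the difference's 0.3 kcal/mol or more; the accuracy of the continuum model is not what these counts test. This pair's own difference changes by 0.8 kcal/mol between the two settings, outside the rule's 0.5 kcal/mol; the ranking that can be given in the gas phase, with the hydrogen member lower, is too close to call in the conductor-like model of toluene.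

How often such an estimate holds was counted on some computed cases of the class; for further cases it may hold less often.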